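Notes to self on the ring closure `CC[C:4]#[N+:7][CH2-:8].COB(OC)[C:5]#[CH:2]>>CC[C:4]1=[N:7][CH2:8][C:5](B(OC)OC)=[CH:2]1`. What the forecaster could see: the two drawn reactants, the drawn product, the list of bonds that change, and the method that the answer was going to be judged against. What it had no sight of: any energy, any length, any bond order of the calculation. To fix names before anything else, partner A is `[CH2-:8][N+:7]#[C:4]CC`, which bears C4, N7 and C8, and partner B is `[CH:2]#[C:5]B(OC)OC`, which bears C2 and C5.

Reading the drawings myself. C8 is the methylene end and bears the formal negative charge, N7 bears the formal positive charge, and C4 carries the ethyl group. On the alkyne, C5 carries the boron with its two methoxy groups and C2 carries only a hydrogen. C4-C2 forms and C8-C5 forms, so a ring closes through C4, N7, C8, C5 and C2. The triple bond C4-N7 drops to a double bond. The triple bond C2-C5 drops to a double bond as well.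

Now the forecast. The forecaster reasoned that the frontier orbitals of the three-atom partner lie high and that the bending it needs is cheap. It reasoned that the empty orbital on boron pulls density out of the alkyne and brings down the empty orbital of the alkyne, so that attack should be quick. The ethyl group on C4 was thought to matter hardly at all. A small climb from the complex of the two partners was what the forecaster expected. On the lengths, the forecaster pictured C4 bending, turning electrophilic (probably a mistake, as bending tends to make this carbon the nucleophilic end of a nitrile ylide) and gripping the unsubstituted carbon C2 tightly. The contact of C8 with the boron-bearing carbon C5 should, to the forecaster, stay the longer of the two. The forecaster argued that a low barrier and a strong release of heat should leave the saddle point looking like the reactants, so its guess for the position was early.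

On to the calculation, geometry before energy. The reacting atoms form a ring of five atoms at the saddle point, and the path has a single stage. The optimised saddle point has C4-C2 at 2.33 Å at the transition state. The forecast of 2.15 Å for C4-C2 was 0.18 Å too short. For scale, the finished bond has C4-C2 at 1.48 Å at the product end of the path. The other contact to look at is the one at the boron-bearing carbon, where the same structure shows C8-C5 at 2.78 Å at the transition state. For that contact, the forecast of 2.45 Å for C8-C5 was 0.33 Å too short. The ring at the end of the path has C8-C5 at 1.51 Å at the product end of the path.

Orbitals next, worth keeping for later comparison: the gap from the HOMO of partner B to the LUMO of partner A at B3LYP-D3(BJ)/def2-SVP, 7.6 eV, is larger than the gap from the HOMO of partner A to the LUMO of partner B at B3LYP-D3(BJ)/def2-SVP, 4.9 eV. Before charges and bond orders, a convention: bond orders are Wiberg bond orders in the IAO basis and charges are IAO charges, at B3LYP-D3(BJ)/def2-SVP. On the flow of charge between the two molecules, partner A has given up 0.19 e of charge at the transition state.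

Then the energy. Convention once: the level is ωB97M-V/def2-TZVP//B3LYP-D3(BJ)/def2-SVP in the gas phase and the energies are given in enthalpy, unless something else is named; a barrier is counted from the complex of the two partners. The whole step comes with a reaction energy in enthalpy between the minima at the two ends of the path at ωB97M-V/def2-TZVP//B3LYP-D3(BJ)/def2-SVP in the gas phase that comes to -85.2 kcal/mol. The climb itself is a barrier in enthalpy above the complex of the two partners at ωB97M-V/def2-TZVP//B3LYP-D3(BJ)/def2-SVP in the gas phase that comes to 5.4 kcal/mol. On this number, the blind forecast of 9.5 kcal/mol for the barrier in enthalpy above the complex of the two partners at ωB97M-V/def2-TZVP//B3LYP-D3(BJ)/def2-SVP in the gas phase was 4.1 kcal/mol too high.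

Last question: how far along are the new bonds at the saddle point? By bond order, C4-C2 has covered 20% of the way to its product bond order at the transition state, and C8-C5 has covered 11% of the way to its product bond order. As an overall figure, the two forming bonds have made 15% of their change in bond order on average. Regarding position, the blind forecast that the transition state would be early holds: the saddle point is early.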